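Look at the two molecules as they are drawn before you think about any energy. The cumulene `C=[C:9]=[C:4]=C` is a chain of four carbons; its two inner carbons are C9 and C4, joined to each other by a double bond, and each of them carries a terminal methylene end. The amide `C[C:3]([NH2:5])=O` has the carbonyl carbon C3, which bears a methyl group and the carbonyl oxygen, and next to it the amino nitrogen N5.

What has to happen to reach `C=C(N)C(=C)C(C)=O`? Read it off the labelled reaction `C=[C:9]=[C:4]=C.C[C:3](=O)[NH2:5]>>C=[C:9]([C:4](=C)[NH2:5])[C:3](C)=O`. C3-C9 forms, so the acetyl group ends up on C9. N5-C4 forms, so the amino group ends up on C4. C3-N5 breaks, and the amide is thereby split across the middle of the cumulene. C4-C9 drops to a single bond.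

Which atoms take part at the saddle point? C3, N5, C4 and C9, and there they form a ring of four atoms. The geometries were optimised at B3LYP-D3(BJ)/def2-SVP; every other level named below is a single point on those geometries.

Now the questions. How high is the barrier of this step? And by how much does the number differ when you name another level? One convention before any energy: what follows is electronic energy at B3LYP-D3(BJ)/def2-SVP in the gas phase wherever nothing else is named, with each barrier counted from the separated molecules.

Take the shifts one at a time, starting with the level whose name is closest to that of the geometries. The calculation finds that, in electronic energy in the gas phase, the change from B3LYP-D3(BJ)/def2-SVP to B3LYP/def2-SVP//B3LYP-D3(BJ)/def2-SVP raises the barrier, counted from the separated molecules, by 6.5 kcal/mol. Next in line, in electronic energy in the gas phase, the change from B3LYP-D3(BJ)/def2-SVP to M06-2X/def2-TZVP//B3LYP-D3(BJ)/def2-SVP raises the barrier, counted from the separated molecules, by 6.0 kcal/mol. For the remaining level, in electronic energy in the gas phase, the change from B3LYP-D3(BJ)/def2-SVP to ωB97M-V/def2-TZVP//B3LYP-D3(BJ)/def2-SVP raises the barrier, counted from the separated molecules, by 4.0 kcal/mol.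

And the barriers themselves, in that order of levels? Here they are side by side: with the saddle point and the minima on both sides kept as optimised at B3LYP-D3(BJ)/def2-SVP, the barrier in electronic energy above the separated molecules in the gas phase comes to 50.0 kcal/mol at B3LYP-D3(BJ)/def2-SVP, 56.5 kcal/mol at B3LYP/def2-SVP, 55.9 kcal/mol at M06-2X/def2-TZVP and 54.0 kcal/mol at ωB97M-V/def2-TZVP.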